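The step as drawn is `[H]/N=C(/N)[N+:3](N)([O-:5])[C:1](N)=O>>[H]/N=C(/N)[N:3](N)[O:5][C:1](N)=O`: in the reactant, an oxygen and a carbamoyl group sit on the same nitrogen. The bonds that change in this step: a carbon-oxygen bond forms and a carbon-nitrogen bond breaks; the members of its class, steps that start from one molecule, drawn from a public data set and recomputed here, share this pattern. Membership goes by the changing bonds and by which of them share an atom, not by what else the molecule bears; the largest member has 10 non-hydrogen atoms. The reactant is a single neutral molecule that carries two formal charges on adjacent atoms. N3 bears the positive charge and has four substituents: an amino group, an imine carbon, O5 and C1. The imine carbon holds a second amino group and a doubly bonded nitrogen with its hydrogen. O5 bears the negative charge and is bonded to N3 alone. C1 is the carbonyl carbon of the carbamoyl group: it has a double bond to oxygen, an amino group, and N3 as its third neighbour. The three reacting atoms are thus a chain with N3 at its centre and with O5 and C1 as its two ends, and those two ends share no bond in the reactant. Between the two structures, the N3-C1 bond breaks and the new C1-O5 bond forms in the same step. In the product, O5 bridges N3 and C1 and has lost its formal charge, N3 is a neutral nitrogen with three substituents, and C1 has O5 as its third neighbour.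
B3LYP-D3(BJ)/def2-SVP for energies, geometries and harmonic frequencies alike, an ideal gas at 298.15 K and 1 atm; in this class one molecule passes through the saddle point, and barriers count from the minimum at the reactant end of the path. Three terms lead from the electronic barrier to the free energy of activation: zero-point energy, thermal enthalpy, and minus the temperature times the entropy, each as a change. For this step the calculation gives 13.9 kcal/mol in electronic energy and 13.5 kcal/mol in free energy: its correction is -0.4 kcal/mol. Counted over 137 of the class's steps, the correction has a median of -2.3 kcal/mol; the middle four fifths reach from -3.4 kcal/mol to -0.6 kcal/mol; the step told here lies over that range. A margin of 1.7 kcal/mol around the electronic barrier less 2.3 kcal/mol took in at least four in five of these steps: keep it for a further step. For this step the median correction gives 11.6 kcal/mol, the computed barrier 13.5 kcal/mol: a gap of 1.9 kcal/mol, outside the margin.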